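In `COC(=O)[C:3](C(C)=O)=[N+:8]=[N-:5].C[C:1]#[C:6]c1ccoc1>>COC(=O)[C@@:3]1(C(C)=O)[N:8]=[N:5][C:6](c2ccoc2)=[C:1]1C`, C3 bears an ester group and an acetyl group beside the nitrogen chain N8 and N5, C1 bears a methyl group, and C6 bears a furan ring. As drawn, from left to right, this step is a 1,3-dipolar cycloaddition of a diazo compound to an alkyne. The new bonds C3-C1 and N5-C6 close a ring of five atoms, and the drawn product holds a nitrogen-nitrogen double bond and a carbon-carbon double bond.

From the structures one would expect the two acyl groups to make the dipole electron-poor and less reactive. The forecaster thought the furan ring should feed electrons into the triple bond, and it expected this electronic match to lower the barrier somewhat. The forecaster judged that the two acyl groups on C3 and the methyl group on C1 should oppose that help. The forecaster reasoned that two pi bonds becoming two sigma bonds should release much energy, but it also expected the dipole's lost stabilisation and the new quaternary centre to give some of that back. It expected a clearly exothermic step.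

For the numbers that follow, energies are given in electronic energy at ωB97M-V/def2-TZVP//B3LYP-D3(BJ)/def2-SVP in the gas phase and a barrier is counted from the separated molecules, unless something else is named. At the saddle point the reacting atoms form a ring of five atoms. The calculation places this point at a barrier of 27.3 kcal/mol at ωB97M-V/def2-TZVP//B3LYP-D3(BJ)/def2-SVP in the gas phase, in electronic energy, above the separated molecules. The blind forecast of 22.0 kcal/mol for the barrier in electronic energy above the separated molecules at ωB97M-V/def2-TZVP//B3LYP-D3(BJ)/def2-SVP in the gas phase turned out 5.3 kcal/mol too low.

With zero-point energy included, the saddle point stands at a barrier of 27.9 kcal/mol at ωB97M-V/def2-TZVP//B3LYP-D3(BJ)/def2-SVP in the gas phase, in electronic energy with zero-point energy, above the separated molecules. The enthalpy of activation is the heat taken up at constant pressure in going from the starting molecules to the transition state. That quantity comes to a barrier of 27.5 kcal/mol at ωB97M-V/def2-TZVP//B3LYP-D3(BJ)/def2-SVP in the gas phase, in enthalpy, above the separated molecules. The harmonic free energy gives a barrier of 41.3 kcal/mol at ωB97M-V/def2-TZVP//B3LYP-D3(BJ)/def2-SVP in the gas phase, in free energy (harmonic, 1 atm), above the separated molecules. Treating the low modes after Grimme leads to a barrier of 42.3 kcal/mol at ωB97M-V/def2-TZVP//B3LYP-D3(BJ)/def2-SVP in the gas phase, in free energy (low modes after Grimme, 1 atm), above the separated molecules. The other standard state brings a barrier of 39.4 kcal/mol at ωB97M-V/def2-TZVP//B3LYP-D3(BJ)/def2-SVP in the gas phase, in free energy (harmonic, 1 M), above the separated molecules. With both changes in place, the free energy stands at a barrier of 40.4 kcal/mol at ωB97M-V/def2-TZVP//B3LYP-D3(BJ)/def2-SVP in the gas phase, in free energy (low modes after Grimme, 1 M), above the separated molecules.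

Turning to the level of theory, on the geometries optimised at B3LYP-D3(BJ)/def2-SVP, the saddle point's and those of the minima on both sides, the barrier in electronic energy above the separated molecules in the gas phase comes to 20.5 kcal/mol at B3LYP-D3(BJ)/def2-SVP, 27.2 kcal/mol at M06-2X/6-311+G(d,p), 20.5 kcal/mol at PBE0-D3(BJ)/def2-SVP, 24.4 kcal/mol at PBE0-D3(BJ)/def2-TZVP and 27.3 kcal/mol at ωB97M-V/def2-TZVP. Pair by pair, with B3LYP-D3(BJ)/def2-SVP as the reference, M06-2X/6-311+G(d,p)//B3LYP-D3(BJ)/def2-SVP gives a barrier, counted from the separated molecules, that is 6.7 kcal/mol higher, in electronic energy in the gas phase, and with B3LYP-D3(BJ)/def2-SVP as the reference, PBE0-D3(BJ)/def2-TZVP//B3LYP-D3(BJ)/def2-SVP gives a barrier, counted from the separated molecules, that is 3.9 kcal/mol higher, in electronic energy in the gas phase. From B3LYP-D3(BJ)/def2-SVP to PBE0-D3(BJ)/def2-SVP//B3LYP-D3(BJ)/def2-SVP the barrier, counted from the separated molecules, moves by 0.0 kcal/mol: the two values count as about the same; both barriers are in electronic energy in the gas phase.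

Two continuum solvents close this survey, each in two models. For the first, the barrier, counted from the separated molecules, moves by 0.6 kcal/mol on the way from the gas phase into a conductor-like polarizable continuum model of acetonitrile, at B3LYP-D3(BJ)/def2-SVP, in electronic energy: the two values count as about the same, and the barrier, counted from the separated molecules, moves by 0.7 kcal/mol on the way from the gas phase into the SMD (solvation model based on density) continuum model of acetonitrile, at B3LYP-D3(BJ)/def2-SVP, in electronic energy: the two values count as about the same. For the second, the barrier, counted from the separated molecules, moves by 0.4 kcal/mol on the way from the gas phase into a conductor-like polarizable continuum model of toluene, at B3LYP-D3(BJ)/def2-SVP, in electronic energy: the two values count as about the same, and the barrier, counted from the separated molecules, moves by 1.0 kcal/mol on the way from the gas phase into the SMD (solvation model based on density) continuum model of toluene, at B3LYP-D3(BJ)/def2-SVP, in electronic energy: the two values count as about the same.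

The step ends in a reaction energy of -38.4 kcal/mol at ωB97M-V/def2-TZVP//B3LYP-D3(BJ)/def2-SVP in the gas phase, in electronic energy, between the minima at the two ends of the path. The path also carries a reaction energy of -32.2 kcal/mol at B3LYP-D3(BJ)/def2-SVP in the gas phase, in electronic energy, between the minima at the two ends of the path. The overall step comes to a reaction energy of -40.9 kcal/mol at ωB97M-V/def2-TZVP//B3LYP-D3(BJ)/def2-SVP in the gas phase, in electronic energy, between the separate, relaxed molecules of the two sides. The blind forecast of -29.0 kcal/mol for the reaction energy in electronic energy between the separate, relaxed molecules of the two sides at ωB97M-V/def2-TZVP//B3LYP-D3(BJ)/def2-SVP in the gas phase turned out 11.9 kcal/mol too high.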